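`C[Si](C)(C)[C@:9]1(C)[CH:6]=[CH:2][O:8]1`

O8-C9 is the bond that has to break in `C[Si](C)(C)[C@:9]1(C)[CH:6]=[CH:2][O:8]1>>C[Si](C)(C)/[C:9](C)=[CH:6]\[CH:2]=[O:8]`, and the new double bonds are O8-C2 and C6-C9. The step drawn here, read from left to right, is a four-electron ring opening of a 2H-oxete. The reactant is a four-membered ring of one oxygen and three carbons. In it, O8 is joined to C2, C2 has a double bond to C6, and C6 is joined to C9, which is joined to O8. C2 and C6 each carry one hydrogen. C9, the stereocentre of the reactant, carries a methyl group and a trimethylsilyl group. The product is an open-chain unsaturated aldehyde, with the atoms in the sequence O8, C2, C6, C9. C2 is its aldehyde carbon, and C2-C6 drops to a single bond. The double bond at C9 is drawn with the trimethylsilyl group on the same side as C2 and the methyl group on the opposite side. All energies are electronic energies in the gas phase; both levels are run on one set of geometries, from B3LYP-D3(BJ)/def2-SVP; by reaction energy is meant the difference between the reactant and the product, each at its lowest located minimum. This step's reaction energy is -28.3 kcal/mol at B3LYP-D3(BJ)/def2-SVP and -28.5 kcal/mol at B3LYP-D3(BJ)/def2-TZVP; the shift is -0.2 kcal/mol. For this class (319 counted steps), the shift has its median at -0.9 kcal/mol; -1.8 kcal/mol to -0.1 kcal/mol holds eight of ten; among those counted, this step lies inside that span. Given a further step of the class, its reaction energy at B3LYP-D3(BJ)/def2-SVP less 0.9 kcal/mol stands for the one at B3LYP-D3(BJ)/def2-TZVP, usually to within 0.9 kcal/mol (how far the span above reaches from its median); what the margin covers is the shift's spread among the counted steps, not the error of either level. Worked on this step, -28.3 kcal/mol less 0.9 kcal/mol makes -29.2 kcal/mol, where B3LYP-D3(BJ)/def2-TZVP gives -28.5 kcal/mol; 0.7 kcal/mol apart, inside the margin.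

How often such an estimate holds was counted on some computed cases of the class; for further cases it may hold less often.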